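In `O=[C:7]1[CH2:5][C:6](c2ccccc2F)=[CH:2][CH2:3][O:4]1>>O=[C:7]=[O:4].Fc1ccccc1[C:6](=[CH2:5])[CH:2]=[CH2:3]`, C7 bears a carbonyl oxygen besides the ring oxygen O4, C6 bears a fluorophenyl group whose fluorine stands on the ortho carbon, and C2 carries one hydrogen. As drawn, from left to right, this step is a retro-hetero-Diels-Alder loss of carbon dioxide from a 3,6-dihydro-2-pyranone to a diene. The reactant `O=[C:7]1[CH2:5][C:6](c2ccccc2F)=[CH:2][CH2:3][O:4]1` is a six-membered cyclic ester. Its ring runs from the carbonyl carbon C7 through C5 to C6, across the carbon-carbon double bond to C2, and through C3 to O4, which closes back on C7. The product side holds two separate molecules. `O=[C:7]=[O:4]` is carbon dioxide, built from C7, O4 and the carbonyl oxygen. `[CH2:3]=[CH:2][C:6](=[CH2:5])c1ccccc1F` is the diene, its chain running through C5, C6, C2 and C3, with methylene ends at C5 and C3. C5-C7 breaks, and C3-O4 breaks. No bond joins two atoms that stand unbonded in the reactant. C5-C6 rises to a double bond, and C2-C3 rises to a double bond, while C6-C2 drops to a single bond. O4-C7 rises to a double bond, the second double bond at C7. Electronic energies in the gas phase are used throughout; one set of geometries, optimised at B3LYP-D3(BJ)/def2-SVP, serves both levels; each reaction energy is taken between the separate, relaxed molecules of the two sides. This step's reaction energy reads 0.6 kcal/mol at B3LYP/def2-SVP and 4.2 kcal/mol at B3LYP-D3(BJ)/def2-SVP: a shift of +3.6 kcal/mol. Among the 492 steps counted for this class, the median shift is +4.3 kcal/mol and eight of ten fall between +3.6 kcal/mol and +5.9 kcal/mol; this step is among those counted and lies at the lower end of that span. As to a further step of the class, the reaction energy at B3LYP-D3(BJ)/def2-SVP is estimated as the one at B3LYP/def2-SVP plus 4.3 kcal/mol, usually to within 1.6 kcal/mol, that span's farthest reach from its median; the margin tells how well the one level can stand in for the other in this class, not how accurate either is. On this step: 0.6 kcal/mol plus 4.3 kcal/mol gives 4.9 kcal/mol; at B3LYP-D3(BJ)/def2-SVP the calculation gives 4.2 kcal/mol, a gap of 0.7 kcal/mol, inside the margin.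

How often such an estimate holds was counted on some computed cases of the class; for further cases it may hold less often.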